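Look at the drawing before anything else: `n1cn(c2c1ncn[c:9]2[Cl:3])Cc1ccc(cc1)F.C1CCC[NH:8]1>>[c:9]1([NH+:8]2CCCC2)c2n(Cc3ccc(cc3)F)cnc2ncn1.[Cl-:3]`. On the left, C9 carries Cl3 and sits in the six-membered ring of a fused pair of rings. One ring neighbour of C9 is a ring nitrogen. The other is the fusion carbon, and that carbon bears the five-membered ring's nitrogen with the fluorobenzyl group on it. The partner is the pyrrolidine, a five-membered ring whose N8 carries one hydrogen. On the right, N8 is bonded to C9, keeps its hydrogen and has a formal positive charge, and chloride is a separate anion.

The drawing shows an attack of a neutral amine on a chlorine-bearing heteroaryl carbon.

Two bonds change: C9-N8 forms and C9-Cl3 breaks. What does the saddle point look like with both of them in play? How far has each one changed there, and which partner gives electrons?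

Take the bond to chlorine as drawn on the left: the substrate has C9-Cl3 at 1.73 Å at the path's reactant end. The optimised saddle-point structure has C9-N8 at 1.73 Å and C9-Cl3 at 1.89 Å at the saddle. The product has C9-N8 at 1.46 Å at the path's end.

For reading these bonds, GFN2-xTB supplied charges and Wiberg bond orders. How far has each bond changed at the saddle point? The computation gives a bond order of 0.57 for C9-N8 at the saddle point and a bond order of 0.77 for C9-Cl3.

And the electrons? The pyrrolidine has given up charge at the saddle point, and the substrate has taken up charge at the transition state.

That leaves the practical question of how hard the step is. For the energies, the measure is gas-phase free energy (low modes after Grimme, 1 atm and 298 K), from the separate molecules, where nothing else is named. OrbMol v2 (a neural network potential) provided both energies and geometries. How high is the step? The calculation returns a barrier that comes to 28.5 kcal/mol. The path was traced from a single starting conformer. The potential was built to copy ωB97M-V with def2-TZVPD. The energy of the saddle point was lowered by three tenths of a kcal/mol, to agree with DFT on similar steps.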